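`[CH3:6][OH:9].CC(=O)OC[C:5](C(F)F)=[O:7]>>[CH2:6]=[O:9].CC(=O)OC[C@@H:5](C(F)F)[OH:7]`

`[CH3:6][OH:9].FC(F)[C:5](c1ccccn1)=[O:7]>>[CH2:6]=[O:9].FC(F)[C@@H:5](c1ccccn1)[OH:7]`

The two reactions shown share their class: either one, taken from left to right as drawn, is an uncatalysed transfer of two hydrogens from an alcohol to a carbonyl group.

The single change between the two structures is the group on C5: an acetoxymethyl group in the acetoxymethyl member, a 2-pyridyl ring in the 2-pyridyl member. On the left-hand side of each reaction stand methanol and a ketone whose carbonyl carbon C5 bears that group and a difluoromethyl group. On the right-hand side stand formaldehyde and the secondary alcohol in which C5 bears the same two groups, a hydrogen and a hydroxyl group. In both reactions the right-hand side has two bonds that the left-hand side lacks: H6-C5 and H9-O7 form. Two bonds of methanol are gone: H6-C6 and O9-H9 break. C6-O9 rises to a double bond, and C5-O7 drops to a single bond. The changed group sits directly on C5, an atom whose bonds change, on both sides of each reaction. In the acetoxymethyl member its methylene carbon is the atom joined to C5, and the ester oxygen is bonded to that methylene carbon. In the 2-pyridyl member a ring carbon is joined to C5, and the ring nitrogen stands next to that carbon.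

A difference of 1.0 kcal/mol or less is too close to call; above that, the lower reaction energy is the more negative or less positive one; in the solvent model no structure is relaxed again: reactants and products stand as optimised in the gas phase; a reaction energy is, for both members, the difference between the separate, relaxed molecules of the two sides, left-hand side subtracted from right-hand side; the four reaction energies are electronic energies, computed at B3LYP-D3(BJ)/def2-SVP.

Taken in the gas phase, the reaction energy is -4.1 kcal/mol in the acetoxymethyl member's case and -1.5 kcal/mol in the 2-pyridyl member's: the acetoxymethyl member is lower in reaction energy by 2.6 kcal/mol.

In a conductor-like polarizable continuum model of acetonitrile, -3.0 kcal/mol is computed as the reaction energy of the acetoxymethyl member, 0.2 kcal/mol as that of the 2-pyridyl member; the difference comes to 3.2 kcal/mol, and the lower value belongs to the acetoxymethyl member.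

On paper, the 2-pyridyl member's reaction forwards and the acetoxymethyl member's backwards add up to an exchange, whose energy is the 2-pyridyl member's reaction energy less the acetoxymethyl member's.

As the medium changes, the acetoxymethyl member's reaction energy shifts by +1.1 kcal/mol, the 2-pyridyl member's by +1.7 kcal/mol: the difference goes from +2.6 kcal/mol to +3.2 kcal/mol, a change of 0.6 kcal/mol.

For 242 pairs from 215 reactions of the class, the median shift of a reaction energy is 0.8 kcal/mol in size, the median change of a difference 0.5 kcal/mol; eight in ten differences change by 1.1 kcal/mol or less; a lower member can be named in the gas phase in 153 pairs: in the conductor-like model of acetonitrile the same member is lower in 143, the other in none, and the call is too close in 10; this pair is part of that count.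

Given a further pair from this class, estimate the difference in the conductor-like model of acetonitrile by the one in the gas phase; eight times out of ten the two lie within 1.1 kcal/mol; of the 153 ranked pairs the ranking survives in 143; one reaction energy alone shifts by 0.8 kcal/mol in the median, more than the 0.5 kcal/mol of a difference but short of double; the 1.1 kcal/mol reflects how the differences scatter, not how accurate the continuum model is.

Carried over unchanged, this pair's difference would be off by 0.6 kcal/mol, within the 1.1 kcal/mol allowed; and the acetoxymethyl member keeps the lower reaction energy from the gas phase to the conductor-like model of acetonitrile.

How often such an estimate holds was counted on some computed cases of the class; for further cases it may hold less often.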